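Exam question: for the step `COC(=O)[c:7]1nc[cH:6][n:4][n:1]1.CC(C)[C:8]#[CH:2]>>COC(=O)[c:7]1nc[cH:6][cH:2][c:8]1C(C)C.[N:4]#[N:1]`, how high is the barrier at each level of theory, and how far does each level lie from the level at which the geometries were optimised?

The bonds C7-C8 and C6-C2 have to form, and the bonds C7-N1 and N4-C6 have to break. The six-membered ring of `COC(=O)[c:7]1nc[cH:6][n:4][n:1]1` holds three nitrogen atoms, and its ester group stands on C7. The alkyne `[CH:2]#[C:8]C(C)C` carries its isopropyl group on C8, and C2 bears a hydrogen atom. N1 and N4 leave the ring as `N#N`. The new six-membered ring of `COC(=O)[c:7]1nc[cH:6][cH:2][c:8]1C(C)C` holds one nitrogen atom, and the ester group on C7 and the isopropyl group on C8 stand on neighbouring ring atoms. As drawn, from left to right, this step is a Diels-Alder reaction of a triazine or pyridazine with an alkyne in which dinitrogen leaves in the same kinetic step. From the saddle point the path followed at this level leads down to the aromatic ring and dinitrogen and passes the bicyclic adduct's geometry without stopping at a minimum.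

The saddle point and the minima on both sides were optimised at B3LYP-D3(BJ)/def2-SVP in the gas phase, and every other level in this answer is a single point on those geometries. How high is the barrier at each of the six levels? What reaction energy does each level give? And how far does each barrier lie from that of the geometry's own level?

Energies are given in electronic energy at B3LYP-D3(BJ)/def2-SVP in the gas phase, unless something else is named, and a barrier is counted from the separated molecules. The answer starts from the geometry's own level, where the calculation gives a barrier of 15.6 kcal/mol in electronic energy above the separated molecules at B3LYP-D3(BJ)/def2-SVP in the gas phase. The first single point yields a barrier of 25.2 kcal/mol in electronic energy above the separated molecules at B3LYP/6-31G(d)//B3LYP-D3(BJ)/def2-SVP in the gas phase. The second yields a barrier of 16.3 kcal/mol in electronic energy above the separated molecules at PBE0-D3(BJ)/def2-TZVP//B3LYP-D3(BJ)/def2-SVP in the gas phase. The third comes to a barrier of 19.6 kcal/mol in electronic energy above the separated molecules at M06-2X/6-311+G(d,p)//B3LYP-D3(BJ)/def2-SVP in the gas phase. The two levels that remain differ from each other in basis set. One of them gives a barrier of 21.6 kcal/mol in electronic energy above the separated molecules at ωB97X-D/6-311+G(d,p)//B3LYP-D3(BJ)/def2-SVP in the gas phase. The other gives a barrier of 23.4 kcal/mol in electronic energy above the separated molecules at ωB97X-D/def2-TZVP//B3LYP-D3(BJ)/def2-SVP in the gas phase.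

Now the reaction energies, in the same order of levels. The geometry's own level gives a -101.7 kcal/mol reaction energy in electronic energy between the separate, relaxed molecules of the two sides at B3LYP-D3(BJ)/def2-SVP in the gas phase. The first single point yields a -96.7 kcal/mol reaction energy in electronic energy between the separate, relaxed molecules of the two sides at B3LYP/6-31G(d)//B3LYP-D3(BJ)/def2-SVP in the gas phase. The second yields a -100.9 kcal/mol reaction energy in electronic energy between the separate, relaxed molecules of the two sides at PBE0-D3(BJ)/def2-TZVP//B3LYP-D3(BJ)/def2-SVP in the gas phase. The third comes to a -102.1 kcal/mol reaction energy in electronic energy between the separate, relaxed molecules of the two sides at M06-2X/6-311+G(d,p)//B3LYP-D3(BJ)/def2-SVP in the gas phase. The remaining pair gives a -102.2 kcal/mol reaction energy in electronic energy between the separate, relaxed molecules of the two sides at ωB97X-D/6-311+G(d,p)//B3LYP-D3(BJ)/def2-SVP in the gas phase and a -102.0 kcal/mol reaction energy in electronic energy between the separate, relaxed molecules of the two sides at ωB97X-D/def2-TZVP//B3LYP-D3(BJ)/def2-SVP in the gas phase.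

The last part of the question asks for the distance of each barrier from the geometry's own level, again in the same order. For the first single point, going from B3LYP-D3(BJ)/def2-SVP to B3LYP/6-31G(d)//B3LYP-D3(BJ)/def2-SVP, in electronic energy in the gas phase, raises the barrier, counted from the separated molecules, by 9.6 kcal/mol. For the second, going from B3LYP-D3(BJ)/def2-SVP to PBE0-D3(BJ)/def2-TZVP//B3LYP-D3(BJ)/def2-SVP, in electronic energy in the gas phase, moves the barrier, counted from the separated molecules, by 0.7 kcal/mol, which counts as about the same. For the third, going from B3LYP-D3(BJ)/def2-SVP to M06-2X/6-311+G(d,p)//B3LYP-D3(BJ)/def2-SVP, in electronic energy in the gas phase, raises the barrier, counted from the separated molecules, by 4.0 kcal/mol. Then comes the pair that differs in basis set. Here, going from B3LYP-D3(BJ)/def2-SVP to ωB97X-D/6-311+G(d,p)//B3LYP-D3(BJ)/def2-SVP, in electronic energy in the gas phase, raises the barrier, counted from the separated molecules, by 6.0 kcal/mol. Finally, going from B3LYP-D3(BJ)/def2-SVP to ωB97X-D/def2-TZVP//B3LYP-D3(BJ)/def2-SVP, in electronic energy in the gas phase, raises the barrier, counted from the separated molecules, by 7.8 kcal/mol.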